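Exam question: what barrier and what transition state belong to the step `C#[C:2][CH:1](C)[N:3](C)[C:6](C)=O>>C/[N:3]=[CH:1]\C.C#[C:2][C:6](C)=O`?

The forecaster could see the structures, the bonds that change, the level and the medium, and it could see no number of the calculation. In the reactant, nitrogen N3 carries a methyl group, the acetyl carbon C6 and the saturated carbon C1. C1 also bears a methyl group and the alkyne carbon C2. On the other side of the arrow stand an imine and an ynone. C6-C2 forms, C1-C2 breaks, N3-C6 breaks and C1-N3 rises to a double bond. The acetyl group thus ends up on C2, the triple bond stays in the ynone, and C1 and N3 stay joined in the imine. The reacting atoms C1, C2, C6 and N3 form a ring of four atoms at the transition state.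

The forecaster reasoned that a four-centre shift would offer poor orbital overlap. It expected the migrating acyl group to pass through an awkward geometry. It argued that giving up the amide link between N3 and C6 would add to the cost. The forecaster judged that the imine and the ynone would pay back energy only on the later part of the path. It concluded that none of the substituents would rescue a four-centre shift, and it guessed a figure for the barrier. The forecaster reasoned that C1-C2 and N3-C6 would both be stretched at the saddle point but not yet severed. It expected N3-C6 to stay the shorter of the two, since that bond would start shorter and have partial double-bond character. The forecaster assumed that bond making and bond breaking would be roughly balanced. It concluded that the transition state should be central.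

The energy comes next. Barriers are counted from the minimum at the reactant end of the path; unless something else is named they are given in electronic energy, in the gas phase, at M06-2X/def2-TZVP//B3LYP-D3(BJ)/def2-SVP. How high is the climb? The calculation gives an 80.8 kcal/mol barrier in electronic energy above the minimum at the reactant end of the path at M06-2X/def2-TZVP//B3LYP-D3(BJ)/def2-SVP in the gas phase. The blind forecast of 55.0 kcal/mol for the barrier in electronic energy above the minimum at the reactant end of the path at M06-2X/def2-TZVP//B3LYP-D3(BJ)/def2-SVP in the gas phase was 25.8 kcal/mol too low. The step as a whole carries a 32.0 kcal/mol reaction energy in electronic energy between the minima at the two ends of the path at M06-2X/def2-TZVP//B3LYP-D3(BJ)/def2-SVP in the gas phase.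

What happens to the two breaking bonds? The computed path takes the carbon-carbon one from a C1-C2 distance of 1.48 Å at the reactant end of the path to a C1-C2 distance of 2.52 Å at the transition state. The forecast of 2.15 Å for C1-C2 was 0.37 Å too short. The carbon-nitrogen one runs from an N3-C6 distance of 1.38 Å at the reactant end of the path to an N3-C6 distance of 1.55 Å at the transition state. The forecast of 1.95 Å for N3-C6 was 0.40 Å too long. The forming bond comes in with a C6-C2 distance of 2.30 Å and then a C6-C2 distance of 1.47 Å at the product end of the path. C1-C2 at the transition state, 2.52 Å, is longer than C6-C2, 2.30 Å.

Bond orders are Wiberg bond orders in the IAO basis and charges are IAO charges, at B3LYP-D3(BJ)/def2-SVP. How far has each bond come? The computed structure carries C1-C2 with a bond order of 0.11 at the transition state, N3-C6 with a bond order of 0.79 and C6-C2 with a bond order of 0.28. Beside them stands C1-N3 with a bond order of 1.59. The charges include C2 with a charge of -0.05 e at the reactant end of the path and C2 with a charge of -0.37 e at the transition state. For the saturated carbon they include C1 with a charge of 0.00 e at the reactant end of the path and C1 with a charge of 0.16 e at the transition state. In terms of progress, C1-C2 stands at 90% of its change in bond order. For the second breaking bond, N3-C6 stands at 34% of its change in bond order. For the new bond, C6-C2 stands at 27% of its change in bond order. Bond breaking, chiefly that of C1-C2, thus runs ahead of bond making, whereas the forecaster had assumed a rough balance. Along the path C1-C2 changes before N3-C6. The three forming and breaking bonds have made 50% of their change in bond order on average at the transition state, with a synchronicity of 0.61 at the transition state. The blind forecast that the transition state would be central holds: the saddle point is central.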